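`C[C:9]#[N+:2][N-:8]c1ccccc1.CO[C:5]#[CH:6]>>CO[c:5]1[n:8](-c2ccccc2)[n:2][c:9](C)[cH:6]1`

`C[C:9]#[N+:2][N-:8]c1ccccc1.CS[C:5]#[CH:6]>>CS[c:5]1[n:8](-c2ccccc2)[n:2][c:9](C)[cH:6]1`

Taken from left to right as drawn, each of the two reactions is a 1,3-dipolar cycloaddition of a nitrile imine to an alkyne.

One swap separates the two structures: the methoxy group of the methoxy member is a methylthio group in the methylthio member. Left-hand side, same for both members: a nitrile imine with a methyl group on C9, a triple bond C9-N2, a positive charge on N2, a negative charge on N8 and a phenyl group on N8. Its partner is a terminal alkyne, C5 triple-bonded to C6, with a hydrogen on C6. The right-hand side is a single molecule with a five-membered ring of C5, N8, N2, C9 and C6, and the formal charges are gone. Two bonds are new: C9-C6 and N8-C5. The triple bonds C9-N2 and C6-C5 are gone, and each pair of atoms remains joined by a ring bond. The changed group sits on C5 on both sides: on an alkyne carbon at the left, and on the right on the ring carbon between N8 and C6. That puts it on an atom whose bonds change, at one end of N8-C5, and next to C6, one end of C9-C6. Oxygen or sulfur is the atom bonded to C5; the group's methyl stands one atom further off.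

The structures of reactants and products were optimised once, at B3LYP-D3(BJ)/def2-SVP, and both levels use them; a reaction energy is, for both members, the difference between the separate, relaxed molecules of the two sides, left-hand side subtracted from right-hand side; lower means more negative or less positive, and a lower member is named only where the two differ by more than 1.0 kcal/mol; gas phase and electronic energy are common to the four reaction energies.

At M06-2X/def2-TZVP, -111.2 kcal/mol is computed as the reaction energy of the methoxy member, -102.7 kcal/mol as that of the methylthio member, so that the methoxy member lies 8.5 kcal/mol lower.

At ωB97M-V/def2-TZVP the reaction energy of the methoxy member is -116.8 kcal/mol and that of the methylthio member -107.9 kcal/mol: a difference of 8.9 kcal/mol, and the methoxy member lies lower.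

The difference, the methylthio member's reaction energy less the methoxy member's, is what a formal exchange would cost or give: the methylthio member's reaction forwards together with the methoxy member's backwards.

The step from M06-2X/def2-TZVP to ωB97M-V/def2-TZVP changes the reaction energy of the methoxy member by -5.6 kcal/mol and that of the methylthio member by -5.2 kcal/mol; the difference between the two changes by 0.4 kcal/mol, from +8.5 kcal/mol to +8.9 kcal/mol.

From 199 reactions of this class 190 pairs were formed and counted: this change of level shifts a reaction energy by 4.2 kcal/mol and the difference within a pair by 0.3 kcal/mol, median sizes; in eight pairs out of ten the difference changes by at most 0.6 kcal/mol; 137 pairs can be ranked at M06-2X/def2-TZVP, and at ωB97M-V/def2-TZVP the ranking is unchanged in 130, reversed in none and lost, as too close, in 7; this pair was itself counted for the class.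

For a pair of the class that was not counted, the difference at M06-2X/def2-TZVP serves as the estimate at ωB97M-V/def2-TZVP, to within 0.6 kcal/mol eight times out of ten; in 130 of the 137 ranked pairs the lower member stays the same; for a single reaction energy the median shift is 4.2 kcal/mol: at least twice a difference's 0.3 kcal/mol; the counts compare one setting with the other and give no verdict on either level.

This pair's own difference changes by 0.4 kcal/mol between the two settings, within the rule's 0.6 kcal/mol; and the methoxy member keeps the lower reaction energy from M06-2X/def2-TZVP to ωB97M-V/def2-TZVP.

How often such an estimate holds was counted on some computed cases of the class; for further cases it may hold less often.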